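In the structures as drawn, `CC(=O)CC(=O)Nc1ccc(/C=C/c2ccc(-n3nc[c:4]c3OC[CH:7]=[CH2:1])cc2S(=O)(=O)O)c(S(=O)(=O)O)c1>>CC(=O)CC(=O)Nc1ccc(/C=C/c2ccc(-n3nc[c:4]4c3OC[CH:7][CH2:1]4)cc2S(=O)(=O)O)c(S(=O)(=O)O)c1`, C4 is a ring atom of a pyrazole and carries the unpaired electron. One of its ring neighbours bears a hydrogen; the other bears the ether oxygen of an allyl group. That oxygen is joined through a methylene group to C7, which is doubly bonded to the terminal methylene carbon C1. The ring nitrogen beside the oxygen-bearing carbon carries a sulfonated aryl group, and a carbon-carbon double bond links this to a second sulfonated aryl ring with an amide side chain. None of these aryl groups sits on a reacting atom. The change drawn is a closure of a six-membered ring by an aryl radical on an allyl group. Between the two drawings, C1-C4 forms and C1-C7 drops to a single bond, and in the product the unpaired electron is drawn on C7. No bond breaks as drawn.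

What is open can be put as questions. How long is the forming bond at the saddle point, and how much has C1-C7 stretched there? How large is the barrier, and where does the step come out?

The calculated transition state has a C1-C4 separation of 2.41 Å in the transition structure. For the alkene bond, the computation returns C1-C7 measuring 1.32 Å at the start of the path, next to C1-C7 measuring 1.34 Å at the saddle point. The optimised product has a C1-C4 separation of 1.50 Å at the end of the path and C1-C7 measuring 1.49 Å at the path's product end.

Behind both energies and geometries stands a neural network potential named OrbMol v2. For the energies, barriers count from the minimum at the start of the path, as gas-phase free energy (298 K and 1 atm, low modes after Grimme). This step has a barrier of 4.6 kcal/mol. It closes with a -44.2 kcal/mol reaction energy, from start to end of the path. The path was traced from a single starting conformer. The potential imitates ωB97M-V in def2-TZVPD.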